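On seeing the structures, the forecaster thought of a methyl group sliding from one ring atom to its neighbour. Look at what is drawn. The starting molecule is `C[C@H]1[N:2](C)[C:9]1(C)[CH3:4]`, a three-membered ring of one nitrogen and two carbons. The ring carbon C9 carries two methyl groups, and one of them is C4. The ring nitrogen N2 carries one methyl group and is bonded to C9. What has to happen? C9-C4 breaks and N2-C4 forms, which gives `C[C@H]1[N+:2](C)([CH3:4])[C-:9]1C`. In that product the nitrogen has four carbon neighbours and a formal positive charge. C9 keeps one methyl group and bears a formal negative charge. The three reacting atoms, N2, C4 and C9, make up a ring of three at the transition state.

How did the forecaster go on from there? The forecaster reasoned that a neutral amine would turn into a charge-separated species with no medium around it to help. It reasoned that the negative carbon would have nothing to spread its charge, and that the positive nitrogen would be no better off. The forecaster judged methyl to be a poor migrating group, since it could not spread developing charge. It pictured the methyl carbon held in a bridge between two bonded ring atoms. From all this the forecaster expected a very high barrier. It also expected a late transition state that would look like the product, with the breaking bond already stretched a good way. The forming bond, it guessed, should still be longer than an ordinary single bond between carbon and nitrogen.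

Now to the calculation, and you should begin with geometry. The calculation gives a C9-C4 distance of 1.52 Å at the reactant end of the path and an N2-C4 distance of 1.47 Å at the product end of the path. Those are the ordinary bonds at either end. Where does the methyl carbon stand in between? At the saddle point the calculation finds N2-C4 at 1.79 Å and C9-C4 at 1.97 Å at the transition state. There is a single imaginary frequency of 757i cm-1, and the path has a single stage.

How far have the bonds changed? A word on definitions: bond orders are Wiberg bond orders in the IAO basis and charges are IAO charges, at B3LYP-D3(BJ)/def2-SVP. The calculation gives an N2-C4 bond order of 0.55 at the transition state and a C9-C4 bond order of 0.47. By that count, the two forming and breaking bonds have made 55% of their change in bond order on average.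

You now need the energy, and a convention for it: energies are given in electronic energy at M06-2X/def2-TZVP//B3LYP-D3(BJ)/def2-SVP in the gas phase, unless something else is named, and a barrier is counted from the minimum at the reactant end of the path. The calculation gives a barrier of 107.2 kcal/mol in electronic energy above the minimum at the reactant end of the path at M06-2X/def2-TZVP//B3LYP-D3(BJ)/def2-SVP in the gas phase. For the whole step it gives a reaction energy of 56.1 kcal/mol in electronic energy between the minima at the two ends of the path at M06-2X/def2-TZVP//B3LYP-D3(BJ)/def2-SVP in the gas phase.

Take the guesses one at a time. On the forming bond, the blind forecast of 1.95 Å for N2-C4 at the transition state came out 0.16 Å too long. On the breaking bond, the forecast of 2.15 Å for C9-C4 came out 0.18 Å too long. On the place of the saddle point along the path, the blind forecast that the transition state would be late does not hold: the transition state is central. On the height, the blind forecast of 65.0 kcal/mol for the barrier in electronic energy above the minimum at the reactant end of the path at M06-2X/def2-TZVP//B3LYP-D3(BJ)/def2-SVP in the gas phase came out 42.2 kcal/mol too low.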